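The two molecules are `[H]/N=[CH:5]/C` and `C[C:2](=O)[O:1]O`. In the first, C5 is doubly bonded to a nitrogen that carries a hydrogen, and it also bears a methyl group and H5. In the second, C2 bears a methyl group, a doubly bonded oxygen and O1, and O1 is joined to a hydroxyl oxygen. The products are `C[CH:2]=O` and `[H]/N=[C:5](/C)[O:1]O`.

Which bonds must change? C2-H5 forms and O1-C5 forms. C5-H5 breaks and C2-O1 breaks. The four reacting atoms C2, O1, C5 and H5 make up a ring of four atoms at the transition state, and across it a hydrogen and an oxygen change places between two carbons.

What would one expect from the drawing alone? The forecaster reasoned that C2 would be strongly electrophilic with its two oxygens. It reasoned that H5 could leave C5 as a hydride, since the nitrogen lone pair and the methyl group should push electron density toward it. The forecaster pictured H5 going over to C2 as the opening event, and it thought that the bond from C2 to O1 would weaken only once C2 had gained tetrahedral character. The forecaster concluded that C5-H5 would change before C2-O1, and that the path would run in two stages through one saddle, a hydride transfer and then an oxygen migration. The forecaster argued that a ring this small, with two groups migrating in opposite directions, should cost a good deal of energy. It judged that the heavy atoms would be midway in their reorganisation at the saddle, so the transition state should be central.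

Two conventions are needed for what comes next. For the energies, barriers are counted from the complex of the two partners; unless something else is named they are given in electronic energy, in the gas phase, at B3LYP-D3(BJ)/def2-SVP. For the bonds, by bond order is meant the Wiberg bond order in the IAO basis, by charge the IAO charge.

Where do the four atoms stand at the top of the path? In the calculation, at 44% of the stretch of the path in which the bonds change the electronic energy at B3LYP-D3(BJ)/def2-SVP in the gas phase is 77.7 kcal/mol above the complex of the two partners, with C2-H5 at 1.28 Å (bond order 0.53), O1-C5 at 2.04 Å (0.27), C5-H5 at 1.44 Å (0.34), C2-O1 at 1.80 Å (0.45). On the location of the saddle, the blind forecast that the transition state would be central holds: judged by how far the bond changes have come, the transition state is central.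

How high is that top? The optimised structures yield a barrier in electronic energy above the complex of the two partners at B3LYP-D3(BJ)/def2-SVP in the gas phase that comes to 77.7 kcal/mol. A single-point energy on the same geometries gives a barrier in electronic energy above the complex of the two partners at ωB97M-V/def2-TZVP//B3LYP-D3(BJ)/def2-SVP in the gas phase that comes to 83.3 kcal/mol. Set against this height, the blind forecast of 48.0 kcal/mol for the barrier in electronic energy above the complex of the two partners at B3LYP-D3(BJ)/def2-SVP in the gas phase came out 29.7 kcal/mol too low.

Do the four bonds change as one group, or does one of them stand apart? The bond to watch is the new link between the peroxy oxygen and the imine carbon: along the path C5-H5 changes before O1-C5. The same holds from the side of the acyl carbon, where along the path O1-C5 lags behind C2-O1. For the two breaking bonds, the blind forecast that C5-H5 would change before C2-O1 along the path has the numbers leaning in its favour: the bond orders at the saddle put C5-H5 ahead, though it does not lead by enough on every measure for a firm call.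

How many stages does the path have? The forecast that the path would run in two stages does not hold: the path has a single stage.

What remains to look at is the product end, where the peroxy oxygen sits on its new carbon and the hydrogen on the acyl carbon: at 99% of the stretch of the path in which the bonds change the electronic energy at B3LYP-D3(BJ)/def2-SVP in the gas phase is 33.0 kcal/mol above the complex of the two partners, with C2-H5 at 1.11 Å (bond order 0.88), O1-C5 at 1.51 Å (0.86), C5-H5 at 2.15 Å (0.01), C2-O1 at 2.22 Å (0.07).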